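`O=[C:1]1[CH2:5][C@@H:8](C(F)(F)F)[O:4]1`

A trifluoromethyl group stands on C8, a carbonyl oxygen on C1 and two hydrogens on C5 in the step drawn as `O=[C:1]1[CH2:5][C@@H:8](C(F)(F)F)[O:4]1>>O=[C:1]=[CH2:5].FC(F)(F)[CH:8]=[O:4]`. The step drawn here, read from left to right, is a [2+2] cycloreversion of a beta-lactone to a ketene and a carbonyl compound. The left side is one molecule, `O=[C:1]1[CH2:5][C@@H:8](C(F)(F)F)[O:4]1`, whose ring holds four atoms. The right side is two molecules, the ketene `[CH2:5]=[C:1]=O` and the carbonyl compound `[O:4]=[CH:8]C(F)(F)F`, an aldehyde. C8 is a stereocentre in the lactone as drawn, and the aldehyde has none. Two ring bonds break, C5-C8 and O4-C1, and they lie opposite each other in the ring. No pair of atoms unbonded on the left side is joined on the right. C5-C1 rises to a double bond, and C1 then bears two double bonds, one to its carbonyl oxygen and one to C5, as the central carbon of the ketene. C8-O4 rises to a double bond, and O4, the ring oxygen of the lactone, becomes the aldehyde oxygen. Geometries, harmonic frequencies and energies are all computed at B3LYP-D3(BJ)/def2-SVP in the gas phase; the class is one in which one molecule becomes two; a reaction energy here is the product side's energy less the reactant side's, taken between the separate, relaxed molecules of the two sides; free energies are for ideal gases at 298.15 K, each species at 1 atm. In electronic energy the reaction energy is 37.7 kcal/mol, in free energy 19.8 kcal/mol: this step's correction comes to -17.9 kcal/mol. One molecule ends as two, so vibration has turned into free motion: the entropy term alone comes to -13.8 kcal/mol; the remaining -4.1 kcal/mol of the correction comes from zero-point energy and thermal enthalpy. Class aside, over 8,144 computed steps in which one molecule becomes two, none larger than 24 non-hydrogen atoms, the corrections have their median at -15.1 kcal/mol; -17.1 kcal/mol to -13.3 kcal/mol holds four in five; so a step of no known class is estimated by its electronic reaction energy less 15.1 kcal/mol, with 2.0 kcal/mol as the margin. That margin comes from the steps counted, most of which lose a small molecule, and does not hold for every class: many steps that split a molecule take off about 18 kcal/mol. For the 167 steps counted in this class alone the correction has a median of -17.5 kcal/mol and spans -18.4 kcal/mol to -16.9 kcal/mol in four cases of five; this step lies inside that range. To estimate the reaction energy in free energy of a further step of this class, take 17.5 kcal/mol off its electronic reaction energy and allow 0.9 kcal/mol, as far as that range reaches from the median; what the margin covers is the correction's spread, not the error of a reaction energy. On this step, by the count of molecules alone, 37.7 kcal/mol less 15.1 kcal/mol gives 22.6 kcal/mol, 2.8 kcal/mol from the computed 19.8 kcal/mol: outside the count's margin of 2.0 kcal/mol. Worked with the class's median, 37.7 kcal/mol less 17.5 kcal/mol comes to 20.2 kcal/mol, 0.4 kcal/mol from the computed 19.8 kcal/mol, inside the class's margin of 0.9 kcal/mol; here the class's rule comes nearer.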